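The one bond to be broken in the reaction `N#CC[C:6]1=[CH:2][CH2:8][CH2:5]1>>N#CC[C:6]([CH:2]=[CH2:8])=[CH2:5]` is C8-C5, a ring bond, and no new bond has to be made. As drawn, from left to right, this step is an electrocyclic ring opening of a cyclobutene. The reactant, `N#CC[C:6]1=[CH:2][CH2:8][CH2:5]1`, has one four-membered carbocycle, made up of C6, C2, C8 and C5. The ring double bond joins C6 and C2. C2 bears one hydrogen, and C6 bears none. C8 and C5 are the two saturated ring members, each a methylene carbon. C8 is bonded to C2, C5 is bonded to C6, and the single bond C8-C5 joins the two methylene carbons and closes the ring. The one substituent is a cyanomethyl group on C6: an unlabelled methylene carbon links C6 to the cyano group. None of the bonds in this group is among those that change, and C2, C8 and C5 carry nothing beyond hydrogen. One bond breaks: C8-C5 is lost, and the ring opens with it. C8-C2, a single bond in the reactant, rises to a double bond. C6-C5, also single in the reactant, rises to a double bond. C2-C6 drops to a single bond. No hydrogen changes its carbon. The product, `[CH2:8]=[CH:2][C:6](=[CH2:5])CC#N`, is an open-chain diene: C8 and C5 are now methylene ends, C2 bears one hydrogen, and C6 bears the cyanomethyl group and no hydrogen. In this class one molecule passes through the saddle point; level, geometries and harmonic frequencies: B3LYP-D3(BJ)/def2-SVP; an ideal gas, 298.15 K, 1 atm; barriers count from the reactant at its lowest located minimum. The Gibbs free energy of activation is the electronic barrier plus the changes in zero-point energy and thermal enthalpy, plus the entropy term, which is minus the temperature times the change in entropy. A correction of -2.2 kcal/mol leads from 36.5 kcal/mol in electronic energy to 34.3 kcal/mol in free energy. The entropy term alone comes to -0.4 kcal/mol: a single molecule keeps its translation and nearly all its rotation on the way to the saddle point. 208 reactions counted for the class: a median correction of -1.8 kcal/mol, four in five between -2.5 kcal/mol and -1.3 kcal/mol; here it lies inside that range. A margin of 0.7 kcal/mol around the electronic barrier less 1.8 kcal/mol took in at least four in five of these reactions: keep it for a further reaction. 36.5 kcal/mol less 1.8 kcal/mol leaves 34.7 kcal/mol; computed: 34.3 kcal/mol; the gap, 0.4 kcal/mol, lies inside the margin.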